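`C[C:2]([C:9](N)=[O:6])=[C:3](O)O`

Which bonds have to be made and broken between C2, C3, C9 and O6 in `C[C:2]([C:9](N)=[O:6])=[C:3](O)O>>C[C:2]1=[C:9](N)[O:6][C:3]1(O)O`, what barrier do two kinds of calculation give this step, and where does it stand among the steps of its class? The steps of one class all share one pattern of changing bonds between the same elements; in this step a carbon-oxygen bond forms, a carbon-carbon single bond becomes a double bond, a carbon-carbon double bond becomes a single bond and a carbon-oxygen double bond becomes a single bond; the members are steps that start from one molecule, taken from a public data set and computed anew. For the class it counts which bonds change and which of them share an atom, nothing else in the molecule; no member has more than 9 non-hydrogen atoms. One bond is made, C3-O6; none breaks outright, and three change order: C3-C2 drops to a single bond, C9-C2 rises to a double bond and C9-O6 drops to a single bond. The reactant is one open-chain molecule. Its carbon-carbon double bond joins C2 and C3. C2 carries a methyl group and C9, and C3 carries two hydroxyl groups. C9 is the carbon of an amide group: it bears an amino group and is doubly bonded to O6. C3 and C9 are both bonded to C2, so the new bond links the other end of the carbon-carbon double bond to the carbonyl oxygen of the amide group. At the saddle point the reacting atoms form a ring of four atoms. The new bond closes a four-membered ring in the product, with a ring double bond between C2 and C9; C9 bears the amino group and the ring oxygen O6, and C3 bears two hydroxyl groups and O6. Barriers from the minimum at the reactant end of the path, in electronic energy, in the gas phase, on geometries optimised at B3LYP-D3(BJ)/def2-SVP. Between B3LYP-D3(BJ)/def2-SVP and ωB97M-V/def2-TZVP this step's barrier moves by -4.5 kcal/mol: from 57.7 kcal/mol to 53.2 kcal/mol. Its class, 123 steps computed alike, has a median of -2.1 kcal/mol for that change, with eight of ten from -4.3 kcal/mol to -0.6 kcal/mol: this step lies under the lower end of that span. A median move of -2.1 kcal/mol is less than the scatter around it: the allowance counts for more than the median; for a next step of this class computed alike, add the class's median to its barrier at B3LYP-D3(BJ)/def2-SVP and allow 2.2 kcal/mol either way for the barrier at ωB97M-V/def2-TZVP: it held in eight of ten or more of these steps. Left as it stands, this step's 57.7 kcal/mol at B3LYP-D3(BJ)/def2-SVP lies 4.5 kcal/mol from its barrier at ωB97M-V/def2-TZVP; adding the median gives 55.6 kcal/mol and leaves 2.4 kcal/mol: outside the allowance. This step is itself among the 123 steps counted.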